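`F[C:3]([CH+]/[CH:7]=[CH:9]/[Cl:2])=[CH2:1]`

The bonds in question are C1-C9, C1-C3 and C7-C9, all three read off the reaction as drawn: `F[C:3]([CH+]/[CH:7]=[CH:9]/[Cl:2])=[CH2:1]>>F[C+:3]1C=[CH:7][C@H:9]([Cl:2])[CH2:1]1`. As drawn, from left to right, this step is a 4 pi electrocyclic ring closure of a pentadienyl cation. The reactant is an open chain of five carbons bearing a formal positive charge. In chain order these are C1, C3, an unlabelled carbon, C7 and C9. C1 is a methylene end, doubly bonded to C3. C3 carries the fluorine atom and a single bond to the unlabelled carbon, which bears one hydrogen and, as drawn, the formal positive charge. That carbon is singly bonded to C7, and C7 and C9 share the other double bond of the chain. C7 and C9 each bear one hydrogen, and C9 also bears the chlorine atom, Cl2, drawn trans to the charged carbon across that double bond. The two ends of the chain, C1 and C9, are the atoms that meet: C1-C9 forms, and the five carbons close into a ring. C1-C3 drops to a single bond, and C7-C9 drops to a single bond. The product is a five-membered carbon ring in which C1 is a methylene group between C3 and C9. C3 now bears the fluorine atom and the formal positive charge, the ring double bond joins C7 to the unlabelled carbon, and C9 is a stereocentre drawn with one defined configuration. Reactant and product are isomers, each with one formal positive charge. Barriers from the reactant at its lowest located minimum, in electronic energy, in the gas phase, on geometries optimised at B3LYP-D3(BJ)/def2-SVP. This step's barrier reads 16.1 kcal/mol at B3LYP-D3(BJ)/def2-SVP and 12.8 kcal/mol at ωB97M-V/def2-TZVP, a move by -3.3 kcal/mol. The class's own record, 188 steps computed alike: a median move of -2.1 kcal/mol, eight of ten from -4.1 kcal/mol to -0.4 kcal/mol: this step lies inside that span. In eight of ten or more of these steps the class's median, added to the barrier at B3LYP-D3(BJ)/def2-SVP, gave the barrier at ωB97M-V/def2-TZVP to within 2.0 kcal/mol: on a next step of the class computed alike allow for that much. This step's own sum, 14.0 kcal/mol, misses its barrier at ωB97M-V/def2-TZVP by 1.2 kcal/mol: within the allowance; taken as it is, the barrier at B3LYP-D3(BJ)/def2-SVP misses that at ωB97M-V/def2-TZVP by 3.3 kcal/mol; this step is one of the 188 steps counted.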